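Take the bonds that have to be made and broken in `CC(=O)O[C@@:8](C)([CH2:6][CH:9]=[CH2:3])[CH:5]=[CH2:1]>>CC(=O)O/[C:8](C)=[CH:5]/[CH2:1][CH2:3][CH:9]=[CH2:6]`. The step drawn here, read from left to right, is a Cope rearrangement. C3-C1 is the bond to make, and C6-C8 is the bond to break.

What is the reactant? Look at C8, a quaternary carbon with four different groups: an acetoxy group attached through its oxygen, a methyl group, a vinyl group made up of C5 and C1, and an allyl group made up of C6, C9 and C3. C8 is therefore a stereocentre, and the reactant is drawn as one enantiomer.

Where are the double bonds? They are C5-C1 and C3-C9, and C8 and C6 link them into the chain C1, C5, C8, C6, C9, C3. C1 and C3 are the methylene ends of that chain, and C6 is a methylene carbon within it. What becomes of the double bonds? C5-C1 drops to a single bond, and so does C3-C9. C9-C6 rises to a double bond, and C8-C5 rises to a double bond. At the saddle point the six reacting atoms form a ring, and its shape is a boat.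

And the product? It is an open chain with a new link, C3-C1, between two methylene carbons. C6 is now a methylene end, double-bonded to C9. C8 now bears the acetoxy group, the methyl group and a double bond to C5, and it is a stereocentre no longer. As drawn, the acetoxy oxygen and C1 lie trans across C8-C5.

Electronic energies in the gas phase, barriers from the reactant at its lowest located minimum; both levels on geometries from B3LYP-D3(BJ)/def2-SVP. At B3LYP-D3(BJ)/def2-SVP this step's barrier is 41.2 kcal/mol, at B3LYP-D3(BJ)/def2-TZVP 40.1 kcal/mol: a move by -1.1 kcal/mol. That move has a median of -0.3 kcal/mol in its class (506 steps computed alike) and runs from -1.0 kcal/mol to +0.7 kcal/mol in eight of ten: this step lies under the lower end of that span. Between B3LYP-D3(BJ)/def2-SVP and B3LYP-D3(BJ)/def2-TZVP the class's median move is small, -0.3 kcal/mol: on a next step of this class computed alike it is the allowance that counts: 1.0 kcal/mol around the barrier at B3LYP-D3(BJ)/def2-SVP with the median added, as in eight of ten or more of these steps. This step's own sum, 40.9 kcal/mol, misses its barrier at B3LYP-D3(BJ)/def2-TZVP by 0.8 kcal/mol: within the allowance. B3LYP-D3(BJ)/def2-TZVP puts this step's barrier too low: on the same geometries ωB97M-V/def2-TZVP gives 49.5 kcal/mol.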